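Take the reaction as drawn, `CC[C@:5]1(c2ccccc2F)[CH2:3][C:1](=O)[O:6]1>>CC[C:5](c1ccccc1F)=[O:6].O=[C:1]=[CH2:3]`, and start with what sits on the reacting atoms. What does C5 carry? Beyond its two ring bonds it holds an ethyl group and a phenyl ring, and that phenyl ring has a fluorine on the ring carbon next to the point of attachment. C5 bears no hydrogen, and as drawn it is a stereocentre. What about C3? It is a plain methylene group, with two hydrogens and no substituent. And C1? You see a carbonyl carbon, joined by a double bond to an oxygen that bears no label. O6 has no substituent at all: it is bonded to C1 and C5 and to nothing else.

The step drawn here, read from left to right, is a [2+2] cycloreversion of a beta-lactone to a ketene and a carbonyl compound.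

Now let us go through the step atom by atom. The reactant, `CC[C@:5]1(c2ccccc2F)[CH2:3][C:1](=O)[O:6]1`, is a ring of four atoms. Walk round it with me: C5 to C3, C3 to C1, C1 to O6, and O6 back to C5. Which bonds go? Two bonds break, C3-C5 and O6-C1, and you can check that these two share no atom. What becomes of the remaining two ring bonds? C3-C1 rises to a double bond, and C5-O6 rises to a double bond. One molecule goes in, and two come out.

What are the two? C5 and O6 leave as `CC[C:5](=[O:6])c1ccccc1F`, a ketone. Its carbonyl carbon is C5, which still holds the ethyl group and the fluorinated phenyl ring, and it is a stereocentre no longer. C1 and C3 leave as `[CH2:3]=[C:1]=O`, the ketene. There C3 is the methylene end, and C1 is the central carbon, still holding the oxygen that it held in the reactant. So each product takes one of the two oxygens of the reactant: the ketone has O6, and the ketene has the unlabelled one. No bond to the ethyl group, the phenyl ring or the fluorine changes anywhere in the step.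

A bond's progress is the share made of its change in Wiberg bond order from end to end of the path; the energies, electronic, in the gas phase, at B3LYP-D3(BJ)/def2-SVP, count from the minimum at the reactant end of the path. 48.5 kcal/mol up to the saddle point, +21.4 kcal/mol from end to end of the path. The saddle point has C3-C5 at 2.40 Å (bond order 0.30) and O6-C1 at 1.60 Å (bond order 0.62). On the mean the two breaking bonds have come 55% of their way at the saddle point; the 143 steps of its class computed alike show a median of 62%, eight of ten between 55% and 68%: this step lies at the lower edge of that span, within a point of its end. Cut in two at their median reaction energy, +25.4 kcal/mol, these steps part so: the less uphill half has its saddle points at a median of 57%, the other half at 65%: in this class the bonds have come less far at the saddle points of the less uphill steps; this step is of the less uphill half. Taken class by class, 87 classes computed alike: the classes' saddle points lie at a median of 27% in the third with the most downhill median reaction energies (-107.9 kcal/mol to -31.5 kcal/mol), 39% in the middle third, 51% in the third at the uphill end (-9.5 kcal/mol to +39.7 kcal/mol); this step's class, at +25.4 kcal/mol, belongs to the last third; for related steps textbooks know this direction, the more downhill the earlier the saddle point, as the Hammond postulate. Within 7 points of the median of this step's class: there lie eight of ten or more of its steps, and so much a next step of the class has to allow for; less far the less uphill that next step is.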